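Let us start with what the forecaster has in front of it, and what it lacks. It has the two drawings, `NC(=O)NNC(N)=O` on the left and `NC(=O)OC1(N)NN1` on the right, the list of bonds that change, and the level and medium of the question. It has no energy, no length, no bond order.

We put the labelled version on the board: `N[C:7](=O)[NH:6]N[C:1](N)=[O:8]>>N[C:7](=O)[O:8][C:1]1(N)N[NH:6]1`. Reading it off, C7 is the carbonyl carbon of one end of the chain and it is bonded to N6. C1 is the carbonyl carbon of the other end, and O8 is its oxygen. N6-C7 breaks, C7-O8 forms, and N6-C1 forms. The new N6-C1 bond closes a ring of three atoms in the product, made of C1 and the two nitrogens of the chain. C1 then carries an amino group, O8 and both ring nitrogens. C1-O8 drops to a single bond.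

Now the reasoning from the drawings alone. The forecaster judged that everything about the product is costly. It reasoned that the small ring, the lost delocalisation of the N6 lone pair into the carbonyl group at C7 and the destroyed carbonyl group at C1 all weigh on the product side. The forecaster thought that the amino groups would make O8 only a fair nucleophile and C1 a poor electrophile. From this it expected a barrier above that of ordinary shifts of this kind. The forecaster argued that a climb this steep across three coupled centres should place the saddle point close to the product. It expected C7-O8 to be short there already, and it expected N6-C1 to be partly made but still long.

We turn to the calculation, geometry before energy. At the saddle point the reacting atoms N6, C7, O8 and C1 form a ring of four atoms, and the path runs in one stage. The optimised structure has N6-C1 at 1.50 Å at the transition state, against N6-C1 at 1.43 Å at the product end of the path. On that distance, the blind forecast of 1.95 Å for N6-C1 at the transition state is 0.45 Å longer than the calculated value. The carbon-oxygen contact comes next: the saddle point shows C7-O8 at 1.82 Å. The forecast of 1.85 Å for C7-O8 is 0.03 Å longer than the calculated value and counts as a hit.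

How far have the bonds come? A word on definitions: the charges are IAO charges and the bond orders are of Wiberg's kind, in the IAO basis, at B3LYP-D3(BJ)/def2-SVP. Bond by bond, N6-C1 stands at 79% of its change in bond order at the transition state, C7-O8 stands at 46% of its change in bond order, and N6-C7 stands at 57% of its change in bond order. We also note that on average the three forming and breaking bonds stand at 60% of their change in bond order. As to where the saddle point lies, the blind forecast that the transition state would be late holds: the saddle point is late.

That leaves the height. For the convention, what follows is electronic energy at ωB97M-V/def2-TZVP on geometries from B3LYP-D3(BJ)/def2-SVP in the gas phase wherever nothing else is named, with each barrier counted from the minimum at the reactant end of the path. Between the two ends we find a reaction energy in electronic energy between the minima at the two ends of the path at ωB97M-V/def2-TZVP//B3LYP-D3(BJ)/def2-SVP in the gas phase that comes to 45.0 kcal/mol. The climb itself comes out as a barrier of 87.7 kcal/mol in electronic energy above the minimum at the reactant end of the path at ωB97M-V/def2-TZVP//B3LYP-D3(BJ)/def2-SVP in the gas phase. Concerning this height, the blind forecast of 60.0 kcal/mol for the barrier in electronic energy above the minimum at the reactant end of the path at ωB97M-V/def2-TZVP//B3LYP-D3(BJ)/def2-SVP in the gas phase lies 27.7 kcal/mol under the calculated value.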